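`C[CH:3]=[C:2]=O.C1COC(C[CH:7]=[O:9])O1>>C[C@@H:3]1[C:2](=O)[O:9][C@@H:7]1CC1OCCO1`

`O=[C:2]=[CH:3]Br.C1COC(C[CH:7]=[O:9])O1>>O=[C:2]1[C@@H:3](Br)[C@@H:7](CC2OCCO2)[O:9]1`

As drawn, from left to right, either reaction is a [2+2] cycloaddition of a ketene with a carbonyl compound to a beta-lactone.

One group separates the two structures: C3 of the ketene carries a methyl group in the methyl member and a bromine atom in the bromo member. That group sits directly on C3, an atom that gains a bond. Apart from the group, the ketene is the same in both members: C3 also bears one hydrogen and is doubly bonded to C2, which is doubly bonded to its own oxygen. The carbonyl partner is the same molecule in both reactions, an aldehyde with C7 as its carbonyl carbon and O9 as its carbonyl oxygen. A methylene group links C7 to a cyclic acetal, a five-membered ring that holds two oxygen atoms. Two bonds form in each reaction, C3-C7 and C2-O9. C3-C2 drops to a single bond, and C7-O9 drops to a single bond. Each product is a beta-lactone with a four-membered ring. In that ring, O9 is the ring oxygen and C2 is the lactone carbonyl carbon. C3 carries the methyl group or the bromine atom, and C7 carries the methylene-linked acetal.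

Two barriers that lie 1.0 kcal/mol or less apart count as too close to call; the two barriers have the same kind of zero: the separated molecules; all barriers here are electronic energies in the gas phase; both levels use one set of geometries, optimised at B3LYP-D3(BJ)/def2-SVP.

The barriers at B3LYP-D3(BJ)/def2-SVP are 19.2 kcal/mol for the methyl member and 15.3 kcal/mol for the bromo member: the two lie 3.9 kcal/mol apart, and the bromo member has the lower barrier.

For the methyl member the barrier at ωB97M-V/def2-TZVP is 23.1 kcal/mol, for the bromo member it is 19.9 kcal/mol: the bromo member has the lower barrier, by 3.2 kcal/mol.

The barriers move by +3.9 kcal/mol for the methyl member and by +4.6 kcal/mol for the bromo member between B3LYP-D3(BJ)/def2-SVP and ωB97M-V/def2-TZVP; the bromo member's barrier less the methyl member's makes a gap of -3.9 kcal/mol before the change and of -3.2 kcal/mol after, a move of 0.7 kcal/mol.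

With 461 pairs of 357 reactions of this class counted, barriers move by 4.7 kcal/mol in the median, gaps by 0.7 kcal/mol, each taken without its sign; in eight of ten pairs the gap moves by 1.5 kcal/mol at most; among the 338 pairs with a called gap at B3LYP-D3(BJ)/def2-SVP the order is the same at ωB97M-V/def2-TZVP for 306, the other way round for 4 and too close to call for 28; the count takes in this pair too.

When a further pair of the class is taken up, the estimate of the gap at ωB97M-V/def2-TZVP is the gap at B3LYP-D3(BJ)/def2-SVP, to within 1.5 kcal/mol in eight cases of ten; the barriers themselves move at least twice as far: 4.7 kcal/mol in the median against 0.7 kcal/mol; these numbers leave aside how near either level comes to the truth.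

For this pair the gap's move is 0.7 kcal/mol: within the 1.5 kcal/mol that covers eight cases of ten; the bromo member has the lower barrier at B3LYP-D3(BJ)/def2-SVP and at ωB97M-V/def2-TZVP alike: the order holds.

How often such an estimate holds was counted on some computed cases of the class; for further cases it may hold less often.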